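`C[C:7](=[O:6])[N:1](C(F)F)[Si:5](C)(C)C>>C/[C:7]([O:6][Si:5](C)(C)C)=[N:1]\C(F)F`

`C[C:7](=[O:6])[N:1](CC#N)[Si:5](C)(C)C>>C/[C:7]([O:6][Si:5](C)(C)C)=[N:1]\CC#N`

The pair shown is made of two reactions of a single class: each time, from left to right as drawn, a 1,3-shift of a silyl group from nitrogen to oxygen.

Both reactions share the same four reacting atoms, N1, C7, O6 and Si5, with Si5 the silicon of a trimethylsilyl group and C7 carrying a methyl group on each side. On the left-hand side of the difluoromethyl member and of the cyanomethyl member stands an amide: Si5 and C7 are both bonded to N1, and O6 is the carbonyl oxygen on C7. On the right-hand side Si5 is bonded to O6, and C7 bears both O6 and N1. Si5-O6 is the new bond of the right-hand side, and Si5-N1 is lost. N1-C7 rises to a double bond, and C7-O6 drops to a single bond. The one group that is changed is the substituent on N1: difluoromethyl in the difluoromethyl member, cyanomethyl in the cyanomethyl member. On both sides it is attached to N1 through its own carbon atom, directly on an atom whose bonds change. The two fluorine atoms and the cyano group stand on that carbon, one atom away from N1.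

The level B3LYP-D3(BJ)/def2-SVP and electronic energy are common to the four reaction energies; for both members the reaction energy is taken between the reactant and the product, each at its lowest located minimum, right-hand side less left-hand side; which member has the lower, that is the more negative, reaction energy is said only for differences above 1.0 kcal/mol; reactants and products keep their gas-phase structures, and the solvent model is applied to these in a single-point calculation. In the gas phase, 3.5 kcal/mol is computed as the reaction energy of the difluoromethyl member, 3.8 kcal/mol as that of the cyanomethyl member; the two differ by 0.3 kcal/mol: too close to call. The difluoromethyl member's reaction energy in a conductor-like polarizable continuum model of acetonitrile amounts to 4.7 kcal/mol, the cyanomethyl member's to 6.0 kcal/mol: the difluoromethyl member is lower in reaction energy by 1.3 kcal/mol. The difference, the cyanomethyl member's reaction energy less the difluoromethyl member's, is itself a reaction energy: that of a formal exchange, the cyanomethyl member's reaction run forwards and the difluoromethyl member's run backwards. The difluoromethyl member's reaction energy shifts by +1.2 kcal/mol between the gas phase and the conductor-like model of acetonitrile; the cyanomethyl member's shifts by +2.2 kcal/mol; the difference between the two changes by 1.0 kcal/mol, from +0.3 kcal/mol to +1.3 kcal/mol. For 216 counted pairs from 160 reactions of the class, the median shift of a reaction energy is 2.0 kcal/mol in size, the median change of a difference 0.4 kcal/mol; eight in ten differences change by 0.6 kcal/mol or less; of 95 pairs with a lower member in the gas phase, that member is still the lower in the conductor-like model of acetonitrile in 68, the other one in none, and the call is too close in 27; this pair is one of the pairs counted for the class. On a further pair from this class, take the difference in the conductor-like model of acetonitrile to be its value in the gas phase: within 0.6 kcal/mol of that value eight times out of ten; of the 95 ranked pairs the ranking survives in 68; a difference changes by 0.4 kcal/mol in the median, a reaction energy on its own shifts by 2.0 kcal/mol: at least twice as much; whether the continuum model is right in itself, these counts do not say. This pair: a change of 1.0 kcal/mol in the difference, outside the 0.6 kcal/mol that covers eight pairs in ten; the call is too close in the gas phase; in the conductor-like model of acetonitrile the lower reaction energy belongs to the difluoromethyl member.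

How often such an estimate holds was counted on some computed cases of the class; for further cases it may hold less often.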